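The groups on and next to the reacting atoms can be read off the drawing: `C[N:7]=[C:4]=NCC#N.C[C:6](=[O:2])[OH:8]>>C[NH:7]/[C:4](=N/CC#N)[O:2][C:6](C)=[O:8]`. As drawn, from left to right, this step is an addition of a carboxylic acid to a carbodiimide over a ring of six, giving the O-acylisourea. The left side holds two separate molecules. One is an open chain with C4 at its middle, double-bonded to N7 on one side and to the other nitrogen on the other. N7 carries a methyl group, and the other nitrogen carries a methylene group that ends in a cyano group. The second molecule is acetic acid: C6 bears a methyl group, a carbonyl oxygen, O2, and a hydroxyl oxygen, O8, and H8 sits on O8. The right side holds one molecule, made up of all the atoms of those two. New on this side are N7-H8 and C4-O2. Gone is O8-H8, as H8 passes from O8 to N7. N7-C4 drops to a single bond, O2-C6 drops to a single bond, and C6-O8 rises to a double bond. In the product, C4 bears three neighbours: N7, O2 and the other nitrogen, which alone keeps a double bond to it. O2 links C4 to C6, and O8 is now the carbonyl oxygen on C6. Both levels are run on one set of geometries, from B3LYP-D3(BJ)/def2-SVP; the comparison is of electronic energies in the gas phase; a reaction energy is the difference between the separate, relaxed molecules of the two sides. For this step the calculation gives a reaction energy of -19.3 kcal/mol at B3LYP/def2-SVP and of -25.3 kcal/mol at B3LYP-D3(BJ)/def2-SVP, a shift of -6.0 kcal/mol. Among the 49 steps counted for this class, the median shift is -5.4 kcal/mol and eight of ten fall between -6.6 kcal/mol and -4.8 kcal/mol; this step is among those counted and lies inside that span. On a further step of the class, take 5.4 kcal/mol off the value at B3LYP/def2-SVP, and the result estimates that step's reaction energy at B3LYP-D3(BJ)/def2-SVP, with a margin of 1.2 kcal/mol, as far as that span reaches from the median; the margin is on the shift between the two levels alone, not on how accurate either level is. This step by the rule: -19.3 kcal/mol less 5.4 kcal/mol comes to -24.7 kcal/mol, where B3LYP-D3(BJ)/def2-SVP gives -25.3 kcal/mol; the two values lie 0.6 kcal/mol apart, inside the margin.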